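`COC(=O)c1ccc([C@H:8]2[CH2:3][C:5](OC)=[N:7]2)cc1`

How far does C3-C8 have to stretch before this ring opens?

The step as drawn: `COC(=O)c1ccc([C@H:8]2[CH2:3][C:5](OC)=[N:7]2)cc1>>COC(=O)c1ccc(/[CH:8]=[N:7]\[C:5](OC)=[CH2:3])cc1`.

The step drawn here, read from left to right, is a four-electron ring opening of a 1-azetine.

Reading the reactant: it is a four-membered ring. Going round it, C8 is bonded to C3, C3 to C5, C5 to N7 by the double bond, and N7 back to C8. C8 carries one hydrogen and a benzene ring with a methyl ester at the para position. C5 carries the methoxy group. C3 is a plain methylene.

Now the product side. One bond breaks, C3-C8, and no new sigma bond appears anywhere. The rest is electron bookkeeping: C3-C5 rises to a double bond, N7-C8 rises to a double bond, and C5-N7 drops to a single bond. The chain that results runs C3, C5, N7, C8.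

Open questions for myself: how stretched is the breaking bond at the saddle point, how far have the other three bonds moved, does either end of the breaking bond pick up charge, and what does all this cost?

Geometry: the ring starts out with C3-C8 measuring 1.57 Å at the reactant end of the path, and then comes C3-C8 measuring 2.22 Å at the transition state.

Convention for everything below: the charges are IAO charges and the bond orders are of Wiberg's kind, in the IAO basis, at B3LYP-D3(BJ)/def2-SVP.

How much of the breaking has happened by then? C3-C8 has covered 52% of the way to its product bond order at the transition state.

The three bonds with shifting order? The saddle point has C3-C5 with a bond order of 1.26, N7-C8 with a bond order of 1.31 and C5-N7 with a bond order of 1.46.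

Where does that leave the structure between the two ends? The saddle point is central.

Is there a hidden intermediate on the way? The path has a single stage.

Charge at the two ends of the breaking bond: the methylene end goes from a charge of -0.29 e on C3 at the reactant end of the path to a charge of -0.37 e on C3 at the transition state. The benzylic end goes from a charge of 0.02 e on C8 at the reactant end of the path to a charge of 0.07 e on C8 at the transition state.

Now the energies. The level is B3LYP-D3(BJ)/def2-TZVP//B3LYP-D3(BJ)/def2-SVP in the gas phase and the energies are given in free energy (low modes after Grimme, 1 M), unless something else is named; a barrier is counted from the minimum at the reactant end of the path.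

How high is the climb, and how does it vary with the functional? The barrier in free energy (low modes after Grimme, 1 M) above the minimum at the reactant end of the path in the gas phase, always with the saddle point and the minima on both sides as optimised at B3LYP-D3(BJ)/def2-SVP, comes to 34.5 kcal/mol at B3LYP-D3(BJ)/def2-SVP, 39.8 kcal/mol at M06-2X/def2-TZVP, 37.9 kcal/mol at PBE0-D3(BJ)/def2-TZVP, 41.2 kcal/mol at ωB97X-D/def2-TZVP and 33.4 kcal/mol at B3LYP-D3(BJ)/def2-TZVP.

What does a polar continuum do? Going from the gas phase to the SMD (solvation model based on density) continuum model of acetonitrile at B3LYP-D3(BJ)/def2-SVP, in electronic energy, raises the barrier, counted from the reactant at its lowest located minimum, by 1.2 kcal/mol.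

And a nonpolar one? Going from the gas phase to the SMD (solvation model based on density) continuum model of toluene at B3LYP-D3(BJ)/def2-SVP, in electronic energy, raises the barrier, counted from the reactant at its lowest located minimum, by 1.2 kcal/mol.

Where does the open chain end up? The step closes with a reaction energy of 2.6 kcal/mol in free energy (low modes after Grimme, 1 M) between the minima at the two ends of the path at B3LYP-D3(BJ)/def2-TZVP//B3LYP-D3(BJ)/def2-SVP in the gas phase.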